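The forecaster saw the drawn structures, the bonds that change, the level and the medium, and it saw no number of the calculation. The reaction on the page is this: `n1n2c(NC3CC3)c([c:1](nc2nc1)[Cl:9])-c1c(cc(cc1F)F)F.c1cc(F)cc[c:4]1[O-:8]>>Fc1c(c(cc(F)c1)F)-c1[c:1]([O:8][c:4]2ccc(F)cc2)nc2n(ncn2)c1NC1CC1.[Cl-:9]`.

The step is an attack of an anionic nucleophile at an aromatic carbon that carries a halogen.

In the substrate C1 bears Cl9, and in the 4-fluorophenoxide O8 bears the formal negative charge. C1-O8 forms and C1-Cl9 breaks. Cl9 leaves as chloride.

What barrier should this step have? The forecaster reasoned that C1 would be strongly activated by its neighbouring ring nitrogen and the fused triazole ring. It reasoned that the trifluorophenyl ring would obstruct the attack with its ortho fluorines. The forecaster assumed that the 4-fluorophenoxide would begin bound to the amino hydrogen or against the ring. It thought that reaching C1 would cost much of that binding. The forecaster concluded that the barrier would reflect these costs offset by the activation of the ring.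

What should the two changing bonds look like at the saddle point? The forecaster expected chloride to be an easy leaving group on so activated a ring. It reasoned that the carbon-oxygen bond should be well formed but long. It thought that the carbon-chlorine bond should be stretched, since chloride should depart easily with the oxygen close.

Now the calculation.

Both energies and geometries stem from a neural network potential named OrbMol v2.

Numbers mean gas-phase free energy (298 K, 1 atm, Grimme's treatment of low modes), counted from the two partners' complex.

How large is the barrier? The computation returns a barrier of 3.7 kcal/mol. The start is one located arrangement of the partners, in one conformer, which need not be the lowest.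

The blind forecast of 13.0 kcal/mol for the barrier lies 9.3 kcal/mol over the calculated value.

For the step as a whole, the figure is a reaction energy of -29.8 kcal/mol, from start to end of the path, where the products stay together as one complex.

What of the charge and the bonds at the transition state? GFN2-xTB yielded the Wiberg bond orders and the charges.

The 4-fluorophenoxide has given up electron density at the transition state, and the substrate has taken up electron density at the saddle point.

Inside the 4-fluorophenoxide, the computation yields C4-O8 with a bond order of 1.25 at the saddle point.

And the carbon-oxygen bond? The product has C1-O8 of length 1.34 Å at the product end. The transition state shows C1-O8 with a bond order of 0.33 in the transition structure and C1-O8 at 1.97 Å at the saddle.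

The forecast of 1.90 Å for C1-O8 is 0.07 Å shorter than the calculated value.

And the carbon-chlorine bond? The reactant has C1-Cl9 measuring 1.74 Å at the reactant end. The transition state shows C1-Cl9 with a bond order of 0.94 at the saddle and C1-Cl9 at 1.77 Å in the transition structure.

The forecast of 2.00 Å for C1-Cl9 is 0.23 Å longer than the calculated value. The potential stands in for ωB97M-V/def2-TZVPD. A shift fitted to DFT on similar steps lowered the energy of the saddle point by three tenths of a kcal/mol.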